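Look at the board with me: `[C@@H]([C@H:1]([CH3:2])[O:9][C:3](C)=[O:7])(N1CC(C)(O/C(=C\c2cc(F)c(-n3cc(C)nc3)cc2)C1=O)C)c1cc(c(F)c(c1)F)F>>[C:3](=[O:9])([OH:7])C.c1c(cc(F)c(c1F)F)[C@H]([CH:1]=[CH2:2])N1C(/C(OC(C)(C)C1)=C/c1cc(c(cc1)-n1cc(nc1)C)F)=O`. What comes to mind on seeing these structures? The forecaster pictured a cyclic transition state in which the carbonyl oxygen O7 would reach over for H2 on the methyl carbon C2. The drawing shows a loss of acetic acid from an acetate. Now read the labels with care. On the left, O9 joins C1 to the carbonyl carbon C3, and O7 is the carbonyl oxygen on C3. C2 is the methyl carbon beside C1. On the right, O7 carries the former H2 in acetic acid, and O9 is now the carbonyl oxygen. C1 and C2 make up a vinyl group on the carbon that bears the ring nitrogen and the trifluorophenyl ring. Two bonds break, O9-C1 and C2-H2, and one forms, O7-H2.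

How hard should that be? The forecaster reasoned that O9-C1 would be the advanced part of the change. It expected C1 to carry some positive charge and the acetate unit some negative charge. Would the neighbours help? The forecaster judged that the amide nitrogen and the electron-poor trifluorophenyl ring would withdraw electrons and slightly disfavour that charge. The forecaster argued that the unactivated methyl group would offer little help through its acidity. It expected the new alkene to gain no conjugation beyond weak contact with the ring. The forecaster concluded that the barrier would sit at or slightly above that of a simple secondary acetate. And the geometry? It expected O9-C1 to be stretched by that advanced ionic cleavage. H2 should stand between C2 and O7, perhaps a little closer to O7.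

Now turn to the calculation. The origin of both geometries and energies is OrbMol v2 (a neural network potential). The potential stands in for ωB97M-V/def2-TZVPD. A small network taught on related steps at the potential's target DFT level corrected the electronic energies. Energies are gas-phase free energy (Grimme's treatment of low modes, at 298 K and 1 atm), counted from the path's first minimum. How high is the climb? The calculation arrives at a barrier of 43.3 kcal/mol. The blind guess of 46.0 kcal/mol for the barrier ended up 2.7 kcal/mol too high. The step as a whole carries a 9.5 kcal/mol reaction energy from one end of the path to the other, where the products stay together as one complex. The barrier comes from a single initial conformer.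

What do the bonds look like at the transition state? The Wiberg bond orders were computed with GFN2-xTB. In the acetate unit you find C3-O7 with a bond order of 1.41 at the transition state beside C3-O9 with a bond order of 1.49. The carbon pair of the vinyl group shows C1-C2 with a bond order of 1.42.

What about the hydrogen? The reactant has C2-H2 of length 1.09 Å at the path's reactant end, and the transition state has a C2-H2 distance of 1.30 Å in the transition structure. Pair that with C2-H2 with a bond order of 0.46. On the oxygen side you see O7-H2 with a bond order of 0.35. The product has an O7-H2 separation of 0.98 Å at the product end, and the transition state has O7-H2 measuring 1.33 Å at the saddle. The forecast of 1.27 Å for O7-H2 came out 0.06 Å too short.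

And O9-C1? The saddle point gives O9-C1 with a bond order of 0.26. The reactant has O9-C1 measuring 1.45 Å at the start of the path, and the transition state has an O9-C1 distance of 2.07 Å at the saddle point. The forecast of 2.10 Å for O9-C1 proved 0.03 Å too long. Thermal terms stem from the uncorrected potential.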